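Look at the reaction as drawn, `C#[C:5][CH3:4].C[N:3](O)[C:2](N)=O>>C#[C:5][N:3](C)O.N[C:2](=O)[CH3:4]`, and take the groups at the reacting atoms in turn. On the left stands propyne. C5 is the inner carbon of its triple bond, and the only other group on C5 is the methyl carbon C4, with its three hydrogens. The partner is a substituted urea. C2 is the carbonyl carbon: it has a double bond to oxygen, an amino group, and a single bond to N3. N3 carries a methyl group and a hydroxyl group besides. So the two reacting bonds of the left side are both single bonds, one from a methyl carbon to an alkyne carbon, the other from a nitrogen to a carbonyl carbon.

A class means here the same pattern of bonds that form, break or change their order, between the same elements; its members are steps of two public data sets, computed anew.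

What has to happen to get from left to right? Four bonds change, and all of them lie among the four atoms C2, N3, C4 and C5. Two bonds break: C4-C5 and N3-C2. Two bonds form: C2-C4 and N3-C5. Where do these four bonds stand at the saddle point? There the reacting atoms form a ring of four atoms, and going round it you meet C2-C4, C4-C5, N3-C5 and N3-C2 in that sequence, so a bond that forms alternates with a bond that breaks. Does any hydrogen move? As drawn, none does. The triple bond, the carbonyl double bond and the amino group also stay as they are. What is new on the right? C2 now bears the methyl group, which makes acetamide, and C5 now bears N3, which puts the nitrogen with its methyl and hydroxyl groups directly on the triple bond.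

Counted from the separated molecules: electronic energies, gas phase, geometries from B3LYP-D3(BJ)/def2-SVP throughout. This step's barrier reads 97.5 kcal/mol at M06-2X/def2-TZVP and 97.3 kcal/mol at ωB97M-V/def2-TZVP, a move by -0.2 kcal/mol. In its class, 34 steps computed alike, the same change comes to +1.3 kcal/mol in the median and to between +0.6 kcal/mol and +1.8 kcal/mol in eight of ten: this step lies under the lower end of that span. In eight of ten or more of these steps the class's median, added to the barrier at M06-2X/def2-TZVP, gave the barrier at ωB97M-V/def2-TZVP to within 0.7 kcal/mol: on a next step of the class computed alike allow for that much. For this step the sum is 98.8 kcal/mol and the barrier at ωB97M-V/def2-TZVP 97.3 kcal/mol: 1.5 kcal/mol apart, outside the allowance; without the median added the miss is 0.2 kcal/mol; this step is one of the 34 steps counted.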